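`C1CC[CH:1]=[N+:3]([O-:2])C1.C/[CH:7]=[CH:4]\C=O`

I keep seeing different numbers for one saddle point, so what is "the barrier" of this step?

Begin with the bonds: C1-C7 and O2-C4 have to be made in `C1CC[CH:1]=[N+:3]([O-:2])C1.C/[CH:7]=[CH:4]\C=O>>C[C@H:7]1[C@H:1]2CCCC[N:3]2[O:2][C@H:4]1C=O`. C1 is doubly bonded to N3, a ring atom that carries O2 and the formal positive charge, while O2 carries the negative one. C7 bears the methyl group and C4 the formyl group. As the new bonds form, C1-N3 drops to a single bond, and C7-C4 drops to a single bond. The step drawn here, read from left to right, is a 1,3-dipolar cycloaddition of a nitrone to an alkene. The transition state is endo, with the formyl group s-cis to the C7-C4 double bond.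

So we have two questions to put. How high is this saddle point? And how far does that figure move with the kind of energy and with the level?

Unless something else is named, barriers are counted from the separated molecules and given in electronic energy, in the gas phase, at ωB97M-V/def2-TZVP//B3LYP-D3(BJ)/def2-SVP. For the bare electronic energy, the calculation arrives at a barrier of 12.2 kcal/mol at ωB97M-V/def2-TZVP//B3LYP-D3(BJ)/def2-SVP in the gas phase, in electronic energy, above the separated molecules. Take the zero-point energy next: the saddle point stands at a barrier of 14.0 kcal/mol at ωB97M-V/def2-TZVP//B3LYP-D3(BJ)/def2-SVP in the gas phase, in electronic energy with zero-point energy, above the separated molecules. Enthalpy comes out as a barrier of 13.3 kcal/mol at ωB97M-V/def2-TZVP//B3LYP-D3(BJ)/def2-SVP in the gas phase, in enthalpy, above the separated molecules. Going on to free energy, we reach a barrier of 27.4 kcal/mol at ωB97M-V/def2-TZVP//B3LYP-D3(BJ)/def2-SVP in the gas phase, in free energy (harmonic, 1 atm), above the separated molecules.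

Now the soft vibrations. The treatment of low modes after Grimme gives each vibration an entropy between that of a harmonic oscillator and that of a free rotor, nearer the rotor the softer the vibration, while zero-point energy and enthalpy stay harmonic. With that treatment the figure is a barrier of 27.8 kcal/mol at ωB97M-V/def2-TZVP//B3LYP-D3(BJ)/def2-SVP in the gas phase, in free energy (low modes after Grimme, 1 atm), above the separated molecules.

Then comes the standard state. The harmonic treatment gives a barrier of 25.5 kcal/mol at ωB97M-V/def2-TZVP//B3LYP-D3(BJ)/def2-SVP in the gas phase, in free energy (harmonic, 1 M), above the separated molecules. The low-mode treatment gives a barrier of 25.9 kcal/mol at ωB97M-V/def2-TZVP//B3LYP-D3(BJ)/def2-SVP in the gas phase, in free energy (low modes after Grimme, 1 M), above the separated molecules.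

Next, hold the geometries still and change the method. Keeping the structures of the saddle point and of the minima on both sides as B3LYP-D3(BJ)/def2-SVP gave them, the barrier in electronic energy above the separated molecules in the gas phase is 6.2 kcal/mol at B3LYP-D3(BJ)/def2-SVP, 13.5 kcal/mol at M06-2X/def2-TZVP, 9.4 kcal/mol at PBE0-D3(BJ)/def2-TZVP and 12.2 kcal/mol at ωB97M-V/def2-TZVP. Set against the geometry's own level, going from B3LYP-D3(BJ)/def2-SVP to M06-2X/def2-TZVP//B3LYP-D3(BJ)/def2-SVP, in electronic energy in the gas phase, raises the barrier, counted from the separated molecules, by 7.3 kcal/mol. The second comparison runs the same way: going from B3LYP-D3(BJ)/def2-SVP to PBE0-D3(BJ)/def2-TZVP//B3LYP-D3(BJ)/def2-SVP, in electronic energy in the gas phase, raises the barrier, counted from the separated molecules, by 3.2 kcal/mol.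

Where does the step lead? The path has a -6.5 kcal/mol reaction energy at B3LYP-D3(BJ)/def2-SVP in the gas phase, in electronic energy, between the minima at the two ends of the path. It also has a -14.8 kcal/mol reaction energy at ωB97M-V/def2-TZVP//B3LYP-D3(BJ)/def2-SVP in the gas phase, in electronic energy, between the minima at the two ends of the path.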